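What lay before the forecaster was the pair of drawn structures, the list of bonds that change, and the level and medium of the calculation to come; no energy, no length and no bond order was available to it. The reaction is `Cl/[CH:8]=[CH:3]\[CH:5]=[CH2:9].O=C1CC[CH:7]=[C:2]1Br>>O=C1CC[C@@H:7]2[C@H:8](Cl)[CH:3]=[CH:5][CH2:9][C@:2]12Br`. To fix the names, partner A is `[CH2:9]=[CH:5]/[CH:3]=[CH:8]\Cl`, which bears C3, C5, C8 and C9, and partner B is `O=C1CC[CH:7]=[C:2]1Br`, which bears C2 and C7. In partner A the chlorine stands on C8 at one end of the four-carbon chain, and C9 is the methylene end. In partner B the bromine stands on C2, next to the carbonyl carbon of a five-membered ring, and C7 is the ring carbon beside it. C9-C2 forms and C8-C7 forms, so a six-membered ring closes onto the five-membered one. In the drawn product C5-C3 rises to a double bond, while C9-C5, C3-C8 and C2-C7 each drop to a single bond.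

From the structures alone, the forecaster reasoned that the carbonyl group would draw electron density out of the ring double bond and gather the accepting character on C7. It reasoned that the bond to C7 should therefore be the shorter of the two at the saddle point. The forecaster thought that C2 would resist the approach of C9, since C2 carries bromine and has to become quaternary. The bond to C2 was accordingly expected to be the longer one. For the barrier, the forecaster argued that the chain would have to fold into its cisoid form at a cost, with the chlorine brought near the inner hydrogen on C9. It reasoned further that both ends of the ring double bond would be hard to reach, and that the exo arrangement would offer no stabilising contact with the carbonyl group. As to the place of the saddle point, the forecaster judged that it would lie midway along the path, since it pictured forming bonds that were still long beside a chain that had already flattened.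

The geometry comes first. At the exo saddle point the reacting atoms form a ring of six atoms, and the optimised structure has C9-C2 at 2.32 Å at the transition state. For this distance, the forecast of 2.45 Å for C9-C2 came out 0.13 Å too long, which counts as a hit. The second contact appears as C8-C7 at 2.22 Å. The forecast of 2.15 Å for C8-C7 came out 0.07 Å too short, which counts as a hit. Set side by side, C8-C7 at the transition state, 2.22 Å, is shorter than C9-C2, 2.32 Å.

How far the bonding has changed at that geometry is a separate question, and it needs a definition: by bond order is meant the Wiberg bond order in the IAO basis, by charge the IAO charge, at B3LYP-D3(BJ)/def2-SVP. For the bond to the bromine-bearing carbon, C9-C2 has covered 31% of the way to its product bond order at the transition state; for the bond to the chlorine-bearing carbon, C8-C7 has covered 40% of the way to its product bond order. The calculation also finds that on average the two forming bonds stand at 36% of their change in bond order. Among the bonds of the original skeleton, the chain shows a C5-C3 bond order of 1.41 and a C9-C5 bond order of 1.49, and the ring double bond shows a C2-C7 bond order of 1.41. The shift of charge between the two molecules can be read at the same point: partner A has given up 0.08 e of charge at the transition state. On where the saddle point lies along the path, the blind forecast that the transition state would be central does not hold: the transition state is early.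

The energies remain, and their convention is stated once: the level is ωB97M-V/def2-TZVP//B3LYP-D3(BJ)/def2-SVP in the gas phase and the energies are given in electronic energy, unless something else is named; a barrier is counted from the separated molecules. In terms of its shape, the path has a single stage. The ring closure comes with a reaction energy in electronic energy between the separate, relaxed molecules of the two sides at ωB97M-V/def2-TZVP//B3LYP-D3(BJ)/def2-SVP in the gas phase that comes to -42.8 kcal/mol. The climb to the saddle point comes out as a 28.9 kcal/mol barrier in electronic energy above the separated molecules at ωB97M-V/def2-TZVP//B3LYP-D3(BJ)/def2-SVP in the gas phase. Against that figure, the blind forecast of 23.0 kcal/mol for the barrier in electronic energy above the separated molecules at ωB97M-V/def2-TZVP//B3LYP-D3(BJ)/def2-SVP in the gas phase came out 5.9 kcal/mol too low.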